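Notes to self, one step only: `CC(N(C)C)[C:1](C)(O)[CH2:3][NH2:4]>>[NH2+:4]=[CH-:3].CC(N(C)C)[CH:1](C)O`.

The forecaster judged the departing fragment very unfavourable from the start. It reasoned, mistakenly, that a formally negative carbon beside a protonated nitrogen would have no conjugation or charge delocalization to lean on; the drawn fragment is a resonance form of an aminocarbene, which is stabilised by π donation from nitrogen.

The drawn structures say what is at stake. C1 carries a hydroxyl group, a methyl group and the carbon with the dimethylamino group, and C3 carries N4, H3 and one more hydrogen. C1-C3 breaks, C3-H3 breaks, and C1-H3 forms. C1 ends with the former H3 in place of C3, so it keeps the hydroxyl group, the methyl group and the carbon with the dimethylamino group. Neither the hydroxyl group nor the dimethylamino group carries a bond that changes. The two products are `[CH-]=[NH2+]` and `CC(O)C(C)N(C)C`.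

The forecaster thought the hydrogen would land on a fully substituted carbon with no acceptor orbital ready for it. It argued that the hydroxyl and dimethylamino groups would give little assistance, since the electron-rich end would be the leaving carbon. It pictured a concerted three-center transfer of hydride across the breaking carbon-carbon bond. The forecaster expected a strongly endothermic step, and it reasoned that the barrier would have to pay for all of this. The forecaster concluded that the transition state should resemble the products and sit late on the path. It pictured the C1-C3 bond as largely broken at that point. It expected C3-H3 to be substantially elongated and the new C1-H3 bond to be nearly formed.

Now to the calculation, barrier first. Energies are given in electronic energy at M06-2X/def2-TZVP//B3LYP-D3(BJ)/def2-SVP in the gas phase, unless something else is named, and a barrier is counted from the minimum at the reactant end of the path. With the saddle point and the minima on both sides kept as optimised at B3LYP-D3(BJ)/def2-SVP, the barrier in electronic energy above the minimum at the reactant end of the path in the gas phase comes to 75.6 kcal/mol at B3LYP-D3(BJ)/def2-SVP, 83.6 kcal/mol at ωB97M-V/def2-TZVP and 83.7 kcal/mol at M06-2X/def2-TZVP. The blind forecast of 80.0 kcal/mol for the barrier in electronic energy above the minimum at the reactant end of the path at M06-2X/def2-TZVP//B3LYP-D3(BJ)/def2-SVP in the gas phase lies 3.7 kcal/mol under the calculated value. For the whole step, the calculation has a reaction energy in electronic energy between the minima at the two ends of the path at M06-2X/def2-TZVP//B3LYP-D3(BJ)/def2-SVP in the gas phase that comes to 52.9 kcal/mol.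

Geometry next. For the breaking C1-C3 bond, the optimised structures have a C1-C3 distance of 1.55 Å at the reactant end of the path and a C1-C3 distance of 2.37 Å at the transition state. The forecast of 2.25 Å for C1-C3 is 0.12 Å shorter than the calculated value and counts as a hit.

Then C3-H3, the other bond that breaks, with a C3-H3 distance of 1.11 Å at the reactant end of the path and a C3-H3 distance of 1.18 Å at the transition state. The forecast of 1.48 Å for C3-H3 is 0.30 Å longer than the calculated value. For the forming bond, the path has a C1-H3 distance of 1.50 Å and a C1-H3 distance of 1.10 Å at the product end of the path.

Now bond orders. By bond order is meant the Wiberg bond order in the IAO basis, by charge the IAO charge, at B3LYP-D3(BJ)/def2-SVP. At the saddle point the two breaking bonds stand at a C3-H3 bond order of 0.68 at the transition state and a C1-C3 bond order of 0.46. The forming bond has a C1-H3 bond order of 0.26, next to a C3-N4 bond order of 1.35.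

For the breaking carbon-carbon bond, C1-C3 has covered 52% of the way to its product bond order. Of the two bonds to H3, C1-H3 has covered 28% of the way to its product bond order, and C3-H3 has covered 28% of the way to its product bond order. At the transition state, C1-H3 is less advanced than C1-C3, and at the transition state, C3-H3 is less advanced than C1-C3.

The remaining question is the look of the transition state. On the shape of the reaction coordinate, the path has a single stage. On average the three forming and breaking bonds stand at 36% of their change in bond order at the transition state. The blind forecast that the transition state would be late does not hold: this is an early transition state.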